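A: In `C[C:1]1(C)[C:9](=O)[CH:8]=[C:7]1c1ccccc1F>>C[C:1](C)=[C:7](c1ccccc1F)[CH:8]=[C:9]=O`, two methyl groups sit on C1, the carbonyl oxygen sits on C9, one hydrogen sits on C8, and C7 carries an ortho-fluorophenyl ring.

B: And what links those atoms on the left?

A: The reactant is drawn with a four-membered ring, and the carbonyl carbon belongs to that ring. C1 is joined to C9 by a single bond, and C9 is joined to C8 by a single bond. C8 is joined to C7 by a double bond, and C7 is joined to C1 by a single bond.

B: What has to change to reach the right side?

A: C9-C1 breaks. C7-C1 rises to a double bond, C9-C8 rises to a double bond, and C8-C7 drops to a single bond. On the right, the two methyl groups still sit on C1, the ortho-fluorophenyl ring still sits on C7, and C8 still bears its hydrogen. C9 now carries double bonds to both C8 and the oxygen.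

A: As drawn, from left to right, this step is an electrocyclic ring opening of a cyclobutenone to a vinylketene.

B: What would one expect from these structures alone, with no number in hand?

A: The forecaster reasoned that the two methyl groups would stabilise positive or radical-like character growing at C1. It expected those groups to lower the barrier. The forecaster thought the ortho-fluorophenyl ring on C7 would act mainly on the product and would have only a modest effect on the transition state.

B: And where along the path should the transition state fall?

A: The forecaster judged the energetics to be nearly balanced. It reasoned that the bond would be only partly broken at the transition state, so it expected a central one.

B: Should anything stop along the way?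

A: The forecaster expected no intermediate. It reasoned that bond breaking and the changes in the pi bonds would proceed together, so the path should run in one stage.

B: Then let us walk the path. On what footing do the values along it stand?

A: The level is B3LYP-D3(BJ)/def2-SVP in the gas phase and the energies are given in electronic energy, unless something else is named; a barrier is counted from the minimum at the reactant end of the path. Charges are IAO charges and bond orders are Wiberg bond orders in the IAO basis.

B: Which bond should I keep my eye on?

A: Take C9-C1, the bond that breaks, and look at its length and bond order. 51% into the stretch of the path in which the bonds change, the electronic energy at B3LYP-D3(BJ)/def2-SVP in the gas phase stands at 28.0 kcal/mol above the minimum at the reactant end of the path; C9-C1 is 2.10 Å long (bond order 0.41).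

B: Where does the transition state itself lie?

A: The transition state comes at 52% of the stretch of the path in which the bonds change. For the breaking bond, C9-C1 reaches half of its change at 46% of that stretch.

B: What does that make of its position?

A: The blind forecast that the transition state would be central holds: judged by how far the bond changes have come, the transition state is central.

B: How high is the saddle point?

A: The calculation finds a barrier in electronic energy above the minimum at the reactant end of the path at B3LYP-D3(BJ)/def2-SVP in the gas phase that comes to 28.1 kcal/mol. Beside it stands a barrier in electronic energy above the minimum at the reactant end of the path at ωB97M-V/def2-TZVP//B3LYP-D3(BJ)/def2-SVP in the gas phase that comes to 30.8 kcal/mol. The blind forecast of 28.0 kcal/mol for the barrier in electronic energy above the minimum at the reactant end of the path at B3LYP-D3(BJ)/def2-SVP in the gas phase lies 0.1 kcal/mol under the calculated value and counts as a hit.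

B: And the shape of the path as a whole?

A: The blind forecast that the path would run in one stage holds: the path runs in one stage.

B: What is there to look at on the far side of the saddle point?

A: Stay with the same bond. 98% into the stretch of the path in which the bonds change, the electronic energy at B3LYP-D3(BJ)/def2-SVP in the gas phase stands at 19.0 kcal/mol above the minimum at the reactant end of the path; C9-C1 is 2.55 Å long (bond order 0.09). At 98% of that stretch the path is not yet at its end: the energy there lies 16.5 kcal/mol above the minimum at the product end of the path. The step has a reaction energy in electronic energy between the minima at the two ends of the path at B3LYP-D3(BJ)/def2-SVP in the gas phase that comes to 2.5 kcal/mol.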